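Read from the structures as drawn, the reaction is `CC(=O)/[CH:6]=[N+:3](\C)[CH2-:2].C/[CH:7]=[CH:4]/C>>CC(=O)[C@@H:6]1[N:3](C)[CH2:2][C@@H:4](C)[C@@H:7]1C`. The dipole `CC(=O)/[CH:6]=[N+:3](\C)[CH2-:2]` carries an acetyl group on C6 and a methyl group on N3, and its other end, C2, is a bare methylene end. The alkene `C/[CH:7]=[CH:4]/C` bears one methyl group on C7 and one on C4. The new bonds are C6-C7 and C2-C4, and C7-C4 and C6-N3 drop to single bonds. The product is a five-membered ring that contains the nitrogen. The second member keeps all of this and changes one group: its alkene is `C/[CH:7]=[CH:4]/C(F)(F)F`, with a trifluoromethyl group in place of the methyl group on C4. The varied group sits directly on an atom that gains a bond.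

From these structures the forecaster reasoned that the barrier would depend mainly on how low the accepting orbital of the alkene lay. The forecaster argued that two alkyl groups would push electron density into the double bond and leave a poor partner for an electron-rich dipole. The forecaster thought that a trifluoromethyl group on C4 would lower that orbital and make C4 electrophilic toward the nucleophilic end C2, but was probably mistaken in picking C4, as such a group usually makes the far carbon, here C7, the electrophilic one. It expected the trifluoromethyl member to have the lower barrier and put a size on the gap.

The level is ωB97M-V/def2-TZVP//B3LYP-D3(BJ)/def2-SVP in the gas phase, the energies are given in electronic energy and a barrier is counted from the separated molecules, unless something else is named. The blind forecast that the trifluoromethyl member would have the lower barrier holds: the barrier in electronic energy above the separated molecules at ωB97M-V/def2-TZVP//B3LYP-D3(BJ)/def2-SVP in the gas phase for the methyl member, 6.7 kcal/mol, is higher than that for the trifluoromethyl member, 1.2 kcal/mol. As to the size of the gap, the blind forecast of 4.0 kcal/mol for the gap by which the trifluoromethyl member would lie below the other, both barriers taken in electronic energy above the separated molecules at ωB97M-V/def2-TZVP//B3LYP-D3(BJ)/def2-SVP in the gas phase, came out 1.5 kcal/mol too small, which counts as a hit. Across the pair, the barrier in electronic energy above the separated molecules at ωB97M-V/def2-TZVP//B3LYP-D3(BJ)/def2-SVP in the gas phase of the trifluoromethyl member lies 5.5 kcal/mol below that of the methyl member.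

The varied group stands on C4. The bond to ask about next is C2-C4. At the saddle points, C2-C4 at the transition state of the methyl member, 2.21 Å, is shorter than that bond at the transition state of the trifluoromethyl member, 2.33 Å. The other new bond is C6-C7. For this bond, C6-C7 at the transition state of the trifluoromethyl member, 2.39 Å, is shorter than that bond at the transition state of the methyl member, 2.49 Å. Read inside each member, C6-C7 at the transition state of the methyl member, 2.49 Å, is longer than C2-C4, 2.21 Å, and C6-C7 at the transition state of the trifluoromethyl member, 2.39 Å, is longer than C2-C4, 2.33 Å.

Bond orders are Wiberg bond orders in the IAO basis, at B3LYP-D3(BJ)/def2-SVP. How far have the two new bonds come at these saddle points? The mean share of their change in bond order that the two forming bonds have made at the transition state of the methyl member, 31%, and that at the transition state of the trifluoromethyl member, 30%, are about the same, and the transition state is early in both members. How evenly do they change? The synchronicity at the transition state of the trifluoromethyl member, 0.97, is larger than that at the transition state of the methyl member, 0.81, and at the transition state of the trifluoromethyl member, C2-C4 and C6-C7 are about equally far along.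

Where the step ends, the reaction energy in electronic energy between the separate, relaxed molecules of the two sides at ωB97M-V/def2-TZVP//B3LYP-D3(BJ)/def2-SVP in the gas phase for the trifluoromethyl member, -61.2 kcal/mol, is lower than that for the methyl member, -59.6 kcal/mol. A second pair of barriers stands beside the first: the barrier in electronic energy above the separated molecules at B3LYP-D3(BJ)/def2-SVP in the gas phase for the methyl member, 2.7 kcal/mol, is higher than that for the trifluoromethyl member, -2.8 kcal/mol.

Does the barrier go along with the C6-C7 distance at the transition state here?

In this pair the lower barrier in electronic energy above the separated molecules at ωB97M-V/def2-TZVP//B3LYP-D3(BJ)/def2-SVP in the gas phase goes with the shorter C6-C7 distance at the transition state.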